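`CC1(C)n2c(nc(-c3ccc(F)cc3)c2Nc2ccc(F)cc2)[CH2:7][N:6]([C:1](=[O:4])[CH2:5][NH2:2])[CH2:3]1`

The part that moves is the C1-N6 bond of this molecule: `CC1(C)n2c(nc(-c3ccc(F)cc3)c2Nc2ccc(F)cc2)[CH2:7][N:6]([C:1](=[O:4])[CH2:5][NH2:2])[CH2:3]1`. No bond forms or breaks: this is a rotation about the carbon-nitrogen bond of a tertiary amide. On the carbonyl side, C1 carries O4 and a methylene, C5, which bears the primary amine N2. On the ring side, N6 belongs to a saturated ring fused to an imidazole. Its ring neighbours are C7, a methylene attached to an imidazole carbon, and C3, a methylene attached to the carbon that holds a pair of methyl groups. The imidazole also carries a fluorophenyl group and a fluorophenylamino group, both some atoms away from the axis. A neural network potential, OrbMol v2, supplied both geometries and energies. The drawing leaves several questions open. Which ring carbon faces O4 at each end of the motion? Does N6 stay flat at the top, and does the axis stretch there? Does the aminomethyl arm stay still during the turn? How high is the barrier, and does either end lie lower?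

The ring carbons come first. C7 and C3 trade places: C7 is on the side of O4 before the turn, C3 after the turn. The torsion angle O4-C1-N6-C3 reads 57° at the saddle point, against about 170° before the turn and about 15° after the turn, and the torsion O4-C1-N6-C7 moves from about 5° through -64° at the saddle point to about 175°. At the saddle point C7 and C3 straddle the carbonyl plane and lean toward O4. The axis and its nitrogen come next. Before the turn C1-N6 is 1.36 Å, at the saddle point 1.45 Å, after the turn 1.37 Å. The total of the bond angles around N6 goes from 357° before the turn to about 330° at the saddle point and to 357° after the turn. The carbonyl group and its arm follow. C1-O4 goes from 1.22 Å before the turn to 1.20 Å at the saddle point and to 1.22 Å after the turn, and C1-C5 is 1.52 Å before the turn, 1.51 Å at the saddle point and 1.52 Å after the turn. A turn about C1-C5 comes with the motion. The torsion angle N6-C1-C5-N2 is about -60° before the turn, 46° at the saddle point and about 75° after the turn.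

The energies finish the walk. The scale is gas-phase electronic energy, and a barrier counts from the first minimum, unless said otherwise. The saddle point stands at a 14.1 kcal/mol barrier in electronic energy, with a free energy barrier of 13.7 kcal/mol at 298 K (low modes after Grimme) beside it. Only one starting conformer was followed. End minus start is 0.4 kcal/mol in electronic energy, too little to call one the lower. The potential's training target was ωB97M-V/def2-TZVPD, which it reproduces approximately. In free energy at 298 K, end minus start is 0.5 kcal/mol. Only one of the two ways over the top was computed.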